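Consider the frontier orbitals of the two molecules in `C=C/[CH:9]=[N+:4](/C)[CH2-:8].C/[CH:5]=[CH:6]/OC(F)(F)F>>C=C[C@@H:9]1[N:4](C)[CH2:8][C@@H:5](C)[C@@H:6]1OC(F)(F)F`: partner A is `C=C/[CH:9]=[N+:4](\[CH2-:8])C`, which bears N4, C8 and C9, and partner B is `C/[CH:5]=[CH:6]/OC(F)(F)F`, which bears C5 and C6. The calculation places the HOMO of partner A at -4.2 eV at B3LYP-D3(BJ)/def2-SVP and the LUMO of partner A at -0.9 eV at B3LYP-D3(BJ)/def2-SVP. Next to these stand the HOMO of partner B at -7.0 eV at B3LYP-D3(BJ)/def2-SVP and the LUMO of partner B at 0.2 eV at B3LYP-D3(BJ)/def2-SVP. Which partner gives electrons to the other? Of the two possible pairings of filled and empty orbitals, the gap from the HOMO of partner A to the LUMO of partner B at B3LYP-D3(BJ)/def2-SVP, 4.4 eV, is smaller than the gap from the HOMO of partner B to the LUMO of partner A at B3LYP-D3(BJ)/def2-SVP, 6.1 eV.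

The step drawn here, read from left to right, is a 1,3-dipolar cycloaddition of an azomethine ylide to an alkene.

The drawing shows what has to change. C9 carries a vinyl group, N4 a methyl group, and C8 is a methylene end; on the alkene, C5 carries a methyl group and C6 a trifluoromethoxy group. C9-C6 and C8-C5 form, and a ring of five atoms closes through N4. C9-N4 drops to a single bond, and so does C6-C5. How far have these changes gone at the transition state, and how much does reaching it cost?

The approach is endo, with methyl as the reference group. The optimised saddle point, with a single imaginary frequency of 358i cm-1, has lengths of 2.61 Å for C9-C6 and 2.23 Å for C8-C5 at the transition state. For comparison, the closed ring has C9-C6 at 1.54 Å at the product end of the path and C8-C5 at 1.55 Å. Here a word on definitions is needed: the charges are IAO charges and the bond orders are of Wiberg's kind, in the IAO basis, at B3LYP-D3(BJ)/def2-SVP. The new bonds show a bond order of 0.23 for C9-C6 at the transition state and a bond order of 0.35 for C8-C5. Measured along the way to the ring, C9-C6 has covered 22% of the way to its product bond order, and C8-C5 has covered 34% of the way to its product bond order. Among the bonds already present, the calculation finds a bond order of 1.26 for C9-N4, a bond order of 1.54 for C6-C5 and a bond order of 1.29 for N4-C8. Overall, the two forming bonds have made 28% of their change in bond order on average, and the saddle point is early.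

In which direction has charge moved by this point? Partner A has given up 0.13 e of charge at the transition state, and partner B has taken up 0.13 e of charge at the transition state.

The question of cost now needs energies, and unless the sentence names something else, read every energy as free energy (low modes after Grimme, 1 atm) at ωB97X-D/def2-SVP on geometries from B3LYP-D3(BJ)/def2-SVP in the gas phase and every barrier as measured from the separated molecules. What does it take to bend each partner into shape? The electronic distortion energy of partner A at B3LYP-D3(BJ)/def2-SVP in the gas phase, 8.7 kcal/mol, and that of partner B, 9.7 kcal/mol, are about the same. Once bent, the partners meet with an electronic interaction energy of -17.5 kcal/mol between the two distorted partners at the transition state at B3LYP-D3(BJ)/def2-SVP in the gas phase.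

What does the path look like as a whole? The path has a single stage. How high is the climb? The calculation gives a barrier of 18.7 kcal/mol above the separated molecules, in free energy (low modes after Grimme, 1 atm) at ωB97X-D/def2-SVP//B3LYP-D3(BJ)/def2-SVP in the gas phase. The step ends at a reaction energy of -53.1 kcal/mol between the separate, relaxed molecules of the two sides, in free energy (low modes after Grimme, 1 atm) at ωB97X-D/def2-SVP//B3LYP-D3(BJ)/def2-SVP in the gas phase.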